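Two bonds have to break in `O=[c:3]1[o:8][c:7](-c2ccc(-c3ncco3)cc2)[n:2][s:4]1>>O=[C:3]=[O:8].c1coc(-c2ccc([C:7]#[N+:2][S-:4])cc2)n1`: C7-O8 and S4-C3. The drawn structures join no new pair of atoms. As drawn, from left to right, this step is a loss of carbon dioxide from a 1,3,4-oxathiazol-2-one to a nitrile sulfide. The reactant holds a five-membered ring of C3, O8, C7, N2 and S4. C3 carries the exocyclic oxygen, and C7 carries a benzene ring that bears an oxazole ring at its para position. With both bonds broken, C3 departs with its two oxygen atoms as carbon dioxide, and C3-O8 rises to a double bond. C7, N2 and S4 remain as a chain on the benzene ring, and C7-N2 rises to a triple bond, with a formal positive charge on N2 and a formal negative charge on S4.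

The saddle point between these structures and the minima on both sides were optimised at B3LYP-D3(BJ)/def2-SVP, and each other level is a single point on those geometries. How high does the barrier stand at that level, and how far does the number differ from one level to the next? Energies are given in electronic energy at B3LYP-D3(BJ)/def2-SVP in the gas phase, unless something else is named, and a barrier is counted from the reactant at its lowest located minimum.

Take first the level that keeps the functional and exchanges the basis set. Set against B3LYP-D3(BJ)/def2-SVP, B3LYP-D3(BJ)/6-31G(d)//B3LYP-D3(BJ)/def2-SVP moves the barrier, counted from the reactant at its lowest located minimum, by 0.5 kcal/mol, which counts as about the same, both in electronic energy in the gas phase. The next level differs from the geometry's own in both functional and basis set. Set against B3LYP-D3(BJ)/def2-SVP, M06-2X/6-311+G(d,p)//B3LYP-D3(BJ)/def2-SVP raises the barrier, counted from the reactant at its lowest located minimum, by 4.5 kcal/mol, both in electronic energy in the gas phase. Two further levels keep the basis set and exchange the functional. Set against B3LYP-D3(BJ)/def2-SVP, PBE0-D3(BJ)/def2-SVP//B3LYP-D3(BJ)/def2-SVP raises the barrier, counted from the reactant at its lowest located minimum, by 6.1 kcal/mol, both in electronic energy in the gas phase. For the second of these, set against B3LYP-D3(BJ)/def2-SVP, ωB97X-D/def2-SVP//B3LYP-D3(BJ)/def2-SVP raises the barrier, counted from the reactant at its lowest located minimum, by 6.8 kcal/mol, both in electronic energy in the gas phase.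

How high, then, is the barrier at each level? On the geometries optimised at B3LYP-D3(BJ)/def2-SVP, the saddle point's and those of the minima on both sides, the barrier in electronic energy above the reactant at its lowest located minimum in the gas phase comes to 33.8 kcal/mol at B3LYP-D3(BJ)/def2-SVP, 34.3 kcal/mol at B3LYP-D3(BJ)/6-31G(d), 38.3 kcal/mol at M06-2X/6-311+G(d,p), 39.9 kcal/mol at PBE0-D3(BJ)/def2-SVP and 40.6 kcal/mol at ωB97X-D/def2-SVP.

What separates the two sides of the step in energy? The geometry's own level gives a reaction energy of 14.4 kcal/mol in electronic energy between the separate, relaxed molecules of the two sides at B3LYP-D3(BJ)/def2-SVP in the gas phase. The level with the other basis set gives a reaction energy of 15.0 kcal/mol in electronic energy between the separate, relaxed molecules of the two sides at B3LYP-D3(BJ)/6-31G(d)//B3LYP-D3(BJ)/def2-SVP in the gas phase. Next come a reaction energy of 15.6 kcal/mol in electronic energy between the separate, relaxed molecules of the two sides at M06-2X/6-311+G(d,p)//B3LYP-D3(BJ)/def2-SVP in the gas phase, a reaction energy of 21.4 kcal/mol in electronic energy between the separate, relaxed molecules of the two sides at PBE0-D3(BJ)/def2-SVP//B3LYP-D3(BJ)/def2-SVP in the gas phase and a reaction energy of 18.7 kcal/mol in electronic energy between the separate, relaxed molecules of the two sides at ωB97X-D/def2-SVP//B3LYP-D3(BJ)/def2-SVP in the gas phase.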